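The bonds to be made and broken are named by the labels in `Fc1cccc([C:10]2=[C:5](Cl)[C:8](=[O:6])[C:3](=[O:9])[O:1]2)c1>>[O+:9]#[C-:3].Fc1cccc([C:10](=[O:1])[C:5](Cl)=[C:8]=[O:6])c1`. The step drawn here, read from left to right, is a loss of carbon monoxide from a furan-2,3-dione to an alpha-oxoketene.

What does the reactant look like? It is `[O:9]=[C:3]1[O:1][C:10](c2cccc(F)c2)=[C:5](Cl)[C:8]1=[O:6]`, a five-membered ring of O1, C3, C8, C5 and C10. C3 carries O9 as a carbonyl group, and C8 carries O6 as a second carbonyl group. The two carbonyl carbons are bonded directly to each other through C3-C8. C3 is also bonded to the ring oxygen O1, and O1 is bonded to C10. C5-C10 is the carbon-carbon double bond of the ring.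

Which bonds are cut? Two bonds break, and both of them end at C3: O1-C3 joins it to the ring oxygen, and C3-C8 joins it to the neighbouring carbonyl carbon. No pair of atoms that starts unbonded ends up bonded, so the step opens the ring and forms no bond between separate atoms.

What leaves? C3 departs with O9 and with nothing else. The pair is carbon monoxide, `[C-]#[O+]`, drawn with a triple bond between its two atoms.

What becomes of the remaining atoms? They make up the open chain `Fc1cccc([C:10](=[O:1])[C:5](Cl)=[C:8]=[O:6])c1`. O1-C10 rises to a double bond, and O1 is now a ketone oxygen on C10. C5-C10 drops to a single bond. C8-C5 rises to a double bond. C8-O6 is drawn as a double bond on both sides of the arrow, and C5, C8 and O6 form the ketene unit of the product.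

Which groups sit at the reacting atoms? C5 bears a chlorine atom, on both sides of the arrow. C10 bears a phenyl ring, and that ring has a fluorine atom meta to the link with C10. None of the five ring atoms carries a hydrogen. C3 and C8 bear no substituent beyond their carbonyl oxygens. In the product, C10 stands between the fluorophenyl ring and C5, and C8 is bonded to C5 and O6 alone.

How far have O1-C3 and C3-C8 come at the saddle point of this step, and where does that stand among the steps of its class?

At B3LYP-D3(BJ)/def2-SVP in the gas phase: electronic energies, counted from the minimum at the reactant end of the path; a bond's progress is the share made of its change in Wiberg bond order between the path's two ends. The barrier comes to 35.1 kcal/mol, the reaction energy to +25.7 kcal/mol. The saddle point has O1-C3 at 2.16 Å (bond order 0.19) and C3-C8 at 2.14 Å (bond order 0.30). At the saddle point the two breaking bonds have come 74% of their way on the mean; its class, 158 steps computed alike, has a median of 69%, with eight of ten from 65% to 74%: this step lies at the upper edge of that span. Cut in two at their median reaction energy, +18.8 kcal/mol, these steps part so: the less uphill half has its saddle points at a median of 67%, the other half at 72%: in this class the bonds have come less far at the saddle points of the less uphill steps; this step is of the more uphill half. Three classes, computed alike and ordered by their median reaction energies, each with that median and, behind it, the median of how far the bonds have come at its saddle points: a 1,3-dipolar cycloaddition of an azomethine imine to an alkene, 120 steps: -37.5 kcal/mol, 31%; a [3,3]-sigmatropic rearrangement of an allylic cyanate or thiocyanate to an isocyanate or isothiocyanate, 162 steps: -29.8 kcal/mol, 38%; this step's class, 158 steps: +18.8 kcal/mol, 69%. Of every 100 steps of this step's class 78 have the bond in O1-C3's place further along at the saddle point, 0 the one in C3-C8's place, and in 22 the two are level or no call can be made; in this step O1-C3 is the further along. With the geometries unchanged, a better level, ωB97M-V/def2-TZVP, gives this step a reaction energy of +18.3 kcal/mol. At ωB97M-V/def2-TZVP the median reaction energy for this step's class would be about +12 kcal/mol in place of +18.8 kcal/mol.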